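The groups on the reacting atoms can be read straight off the drawing of the step: `C#[C:8][O:3]C.C[C:1](N)=[O:7]>>C#[C:8][O:7][C@@:1](C)(N)[O:3]C`. Sorted by what happens to the bonds, this step stands with steps that start from two molecules, from a public data set, recomputed alike, in which likewise two carbon-oxygen bonds form, a carbon-oxygen bond breaks and a carbon-oxygen double bond becomes a single bond. Of a structure only the changing bonds, and which of them have an atom in common, decide on membership; 10 non-hydrogen atoms is the largest member's size.

On the alkyne side, methoxyacetylene has its oxygen O3 on the alkyne carbon C8, a methyl group on the other side of O3, and a terminal alkyne carbon with one hydrogen next to C8. On the amide side, acetamide has its carbonyl carbon C1 carrying a methyl group and an amino group, with O7 as the carbonyl oxygen. The reacting atoms are a carbon and an oxygen from each molecule: C8 and O3 from one, C1 and O7 from the other. O3-C8 breaks, which takes the methoxy group off the alkyne. O3-C1 forms, which puts that methoxy group on the carbonyl carbon. C8-O7 forms, which hangs the alkyne on the former carbonyl oxygen, and C1-O7 drops to a single bond. At the saddle point C1, O7, C8 and O3 stand in a ring of four atoms. The two molecules end up as one product, in which C1 bears four different groups as drawn: methyl, amino, methoxy through O3 and ethynyloxy through O7.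

Gas phase, electronic energies, barriers from the separated molecules; the geometries come from B3LYP-D3(BJ)/def2-SVP. Between M06-2X/def2-TZVP and ωB97M-V/def2-TZVP this step's barrier moves by -2.6 kcal/mol: from 58.6 kcal/mol to 56.0 kcal/mol. Its class, 102 steps computed alike, has a median of -2.1 kcal/mol for that change, with eight of ten from -3.4 kcal/mol to -1.1 kcal/mol: this step lies inside that span. Take the barrier at M06-2X/def2-TZVP of a next step computed alike and add the median of its class; the barrier at ωB97M-V/def2-TZVP should lie within 1.3 kcal/mol of that: eight of ten or more of the counted steps lay inside. Taken as it is, this step's barrier at M06-2X/def2-TZVP misses the one at ωB97M-V/def2-TZVP by 2.6 kcal/mol; once the median is added the distance is 0.5 kcal/mol (the sum: 56.5 kcal/mol): within the allowance. The 102 steps counted include this step.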